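`COC[S@@:8](=O)[O:7][C:3](C)(C)[C:4]#[CH:6]>>COC[S@:8](=O)([CH:6]=[C:4]=[C:3](C)C)=[O:7]`

`C[C:3](C)([C:4]#[CH:6])[O:7][S@:8](=O)C1CC1>>C[C:3](C)=[C:4]=[CH:6][S@@:8](=O)(C1CC1)=[O:7]`

Read from left to right, both reactions drawn here are of one class: each is a [2,3] rearrangement of a propargyl sulfinate to an allenyl sulfone.

One group is all that separates the two structures: the group on S8. In the methoxymethyl member S8 carries a methoxymethyl group, attached through its methylene carbon; in the cyclopropyl member S8 carries a cyclopropyl ring, attached through one ring carbon. The rest of each reactant is identical. C3 is a tertiary carbon bearing two methyl groups, the alkyne carbon C4 and O7. C4 is triple-bonded to C6, the terminal carbon with its hydrogen. O7 links C3 to S8, and S8 also holds a doubly bonded oxygen. In both reactions C6-S8 forms and C3-O7 breaks. Around these, C6-C4 goes from a triple to a double bond, C4-C3 rises to a double bond and O7-S8 rises to a double bond. The reacting atoms C3, C4, C6, O7 and S8 form a ring of five atoms at the transition state. The changed group sits directly on S8, an atom that gains a bond, and none of its own bonds form or break. Each product is an allenyl sulfone: C6 of the allene is bonded to S8, C3 carries the two methyl groups, and S8 holds two doubly bonded oxygens and the methoxymethyl group or the cyclopropyl ring.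

The energies at both levels rest on the geometries optimised at B3LYP-D3(BJ)/def2-SVP; the kind of energy and the medium stay the same throughout: electronic energy, in the gas phase; at 1.0 kcal/mol or less a gap counts as too close to call; the zero of both barriers is the reactant at its lowest located minimum.

At B3LYP-D3(BJ)/def2-SVP the calculation gives 29.3 kcal/mol for the methoxymethyl member and 31.4 kcal/mol for the cyclopropyl member; between the two lies a gap of 2.1 kcal/mol, the methoxymethyl member being the lower.

The methoxymethyl member comes to a barrier of 22.5 kcal/mol at B3LYP-D3(BJ)/def2-TZVP, the cyclopropyl member to one of 24.7 kcal/mol; the methoxymethyl member's is the lower by 2.2 kcal/mol.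

Set against B3LYP-D3(BJ)/def2-SVP, B3LYP-D3(BJ)/def2-TZVP moves the methoxymethyl member's barrier by -6.8 kcal/mol and the cyclopropyl member's by -6.7 kcal/mol; the cyclopropyl member's barrier less the methoxymethyl member's makes a gap of +2.1 kcal/mol before the change and of +2.2 kcal/mol after, a move of 0.1 kcal/mol.

With 39 pairs of 33 reactions of this class counted, the same change of level moves a barrier by 6.1 kcal/mol in the median and a pair's gap by 0.4 kcal/mol, sizes without sign; eight of ten gaps move by 1.0 kcal/mol or less; 13 of the pairs have a gap that is called at B3LYP-D3(BJ)/def2-SVP: at B3LYP-D3(BJ)/def2-TZVP the order is kept in 7 of these, turned round in none and too close to call in 6; this pair is among those counted.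

Turning to a further pair of the class, the gap at B3LYP-D3(BJ)/def2-SVP stands for the gap at B3LYP-D3(BJ)/def2-TZVP, give or take 1.0 kcal/mol in eight cases of ten; against a gap's 0.4 kcal/mol, a barrier's own median move is 6.1 kcal/mol: twice as much or more; what is counted is what the change of level does to a pair's gap, not the error of either level.

With 0.1 kcal/mol, the move of this pair's gap lies within the allowance of 1.0 kcal/mol; the pair's order holds: the methoxymethyl member has the lower barrier at B3LYP-D3(BJ)/def2-SVP and at B3LYP-D3(BJ)/def2-TZVP.

How often such an estimate holds was counted on some computed cases of the class; for further cases it may hold less often.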